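Which bonds have to be made and which broken, and between which named atoms, in `[CH:2]#[CH:5].CC(=O)OCO[BH:9]OCOC(C)=O>>CC(=O)OCO[B:9](OCOC(C)=O)[CH:2]=[CH2:5]`?

As drawn, from left to right, this step is a hydroboration of an alkyne by a free monomeric borane, boron and hydrogen adding to one side over four centres.

Two bonds form, C2-B9 and C5-H9, and one breaks, B9-H9. Those three bonds join or separate four atoms: C2, C5, B9 and H9.

What does the alkyne bring to these atoms? The alkyne `[CH:2]#[CH:5]` has two carbons and no other heavy atom. C2 and C5 are joined by a triple bond, and each bears one hydrogen and nothing else. As drawn the two carbons are alike, and the labels alone tell them apart.

What does the borane bring? In `CC(=O)OCO[BH:9]OCOC(C)=O`, B9 bears three atoms: H9 and two oxygens. The two oxygen substituents are identical. Each of these oxygens leads on through a methylene carbon to a second oxygen, and that second oxygen is the single-bonded oxygen of an acetate ester group. Each ester group has a carbonyl group and ends in a methyl group. Neither reactant carries a formal charge.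

What is new in the product? The product `[CH2:5]=[CH:2][B:9](OCOC(C)=O)OCOC(C)=O` is one molecule. C2 now bears B9 and one hydrogen, and C5 bears two hydrogens, the former H9 among them. C2-C5 is drawn as a double bond, where the alkyne has a triple bond. B9 now bears a carbon and two oxygens.

Both barriers count from the separated molecules, at B3LYP-D3(BJ)/def2-SVP, with geometries and harmonic frequencies of that level, as ideal gases at 298.15 K and 1 atm each; in this class two molecules meet at the saddle point. To reach a free energy of activation the electronic barrier is corrected for zero-point energy, for thermal enthalpy and, through minus the temperature times its change, for entropy. This step's barrier: 22.1 kcal/mol in electronic energy, 34.0 kcal/mol in free energy; the correction is +11.9 kcal/mol. Two molecules become one unit at the saddle point, so free motion turns into vibration: the entropy term alone comes to +12.4 kcal/mol. 76 steps counted for the class: a median correction of +13.5 kcal/mol, four in five between +10.9 kcal/mol and +14.5 kcal/mol; this step's correction lies inside that range. With only the electronic barrier of a further step in hand: add 13.5 kcal/mol, keep 2.6 kcal/mol as margin; at least four of five counted steps lay inside. Checked on this step itself: 35.6 kcal/mol from the rule, 34.0 kcal/mol from the calculation, a distance of 1.6 kcal/mol, inside the margin.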